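`CC(=O)O[C:9](=[CH2:2])[CH2:5][O:4][C:7](C)=[S:3]`

Ring to track: six atoms, S3, C7, O4, C5, C9 and C2. The step as drawn: `CC(=O)O[C:9](=[CH2:2])[CH2:5][O:4][C:7](C)=[S:3]>>CC(=O)O[C:9]([CH2:2][S:3][C:7](C)=[O:4])=[CH2:5]`. The step drawn here, read from left to right, is a [3,3] rearrangement of an O-allylic thiono compound to the S-allylic thiolo compound, drawn as one step. On the left stands `[CH2:2]=[C:9]([CH2:5][O:4][C:7](C)=[S:3])OC(C)=O`: one open-chain molecule, a terminal alkene with the methylene end C2 double-bonded to C9, and a thiocarbonyl group in which S3 is double-bonded to C7. O4 joins C7 to the methylene carbon C5. On the right stands `[CH2:5]=[C:9]([CH2:2][S:3][C:7](C)=[O:4])OC(C)=O`: again one open-chain molecule and a terminal alkene, now with C5 as the methylene end, and a carbonyl group in which O4 is double-bonded to C7. S3 joins C7 to the methylene carbon C2. New on the product side is the S3-C2 single bond; gone is the O4-C5 single bond. C7-O4 rises to a double bond and S3-C7 drops to a single bond. In the carbon part of the ring, C5-C9 rises to a double bond and C9-C2 drops to a single bond. C9 carries an acetoxy group and C7 a methyl group. The class is one in which one molecule becomes another; the geometries, the harmonic frequencies and the energies all come from one level, B3LYP-D3(BJ)/def2-SVP in the gas phase; a reaction energy here is the product side's energy less the reactant side's, taken between the reactant and the product, each at its lowest located minimum. In electronic energy the reaction energy is -14.4 kcal/mol, with zero-point energy -15.1 kcal/mol: this step's correction comes to -0.7 kcal/mol. The correction is a change in zero-point energy, the energy that every vibration keeps even at absolute zero: no molecule is gained or lost here, so the correction reflects stiffer or softer vibrations, not more or fewer of them. Across all classes, over 14,077 computed steps in which one molecule becomes another (none larger than 26 non-hydrogen atoms), 0.0 kcal/mol is the median correction, and from -0.9 kcal/mol to +1.8 kcal/mol lie four in five; for a step whose class is not counted, that gives: the electronic reaction energy as it stands, margin 1.8 kcal/mol. In this one class 344 steps are counted: median correction -0.8 kcal/mol, four fifths of them between -1.0 kcal/mol and -0.7 kcal/mol; the step told here stands at the upper end of that range. On a further step of the class the estimate of the reaction energy with zero-point energy is its electronic reaction energy less 0.8 kcal/mol, give or take 0.2 kcal/mol (how far that range reaches from its median); it is the correction's spread that the margin measures: how accurate the reaction energy is at this level is another matter. Here the rule by the count of molecules leaves -14.4 kcal/mol as it stands, and the calculation gives -15.1 kcal/mol: a gap of 0.7 kcal/mol, inside that rule's margin of 1.8 kcal/mol. With the class known, -14.4 kcal/mol less 0.8 kcal/mol comes to -15.2 kcal/mol, which leaves 0.1 kcal/mol to the computed -15.1 kcal/mol, inside the class's margin of 0.2 kcal/mol; on this step the class's rule is the closer of the two.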